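`COC(=O)C[C:1](=[CH2:8])[CH2:5][S@@:2](C)=[O:3]`

Question: what does replacing the (methoxycarbonyl)methyl group on C1 by a fluoro group do to the barrier of this step and to its transition state?

The ring in which the bonds change holds five atoms, S2, O3, C8, C1 and C5, and the two members share it: `COC(=O)C[C:1](=[CH2:8])[CH2:5][S@@:2](C)=[O:3]>>COC(=O)C[C:1]([CH2:8][O:3][S:2]C)=[CH2:5]` for the (methoxycarbonyl)methyl member and `C[S@@:2]([CH2:5][C:1](F)=[CH2:8])=[O:3]>>C[S:2][O:3][CH2:8][C:1](F)=[CH2:5]` for the fluoro member. Going round the ring, C8-O3 forms and C5-S2 breaks. C8-C1 drops to a single bond, C1-C5 rises to a double bond, and S2-O3 drops to a single bond. Sulfur thus leaves one end of the three-carbon unit while its oxygen attaches to the other end, and S2 keeps its methyl group throughout.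

The change sits on C1, the middle carbon of that unit. C1 neither gains nor loses a neighbour as drawn, yet it stands next to both C5 and C8, the two carbons that do. In one member C1 carries a methylene group, and the ester carbon stands two bonds away from C1. In the other member the fluorine is bound directly to C1.

Three things are open. How high is the barrier in each member? Which of the two bonds has come further at each transition state? Where does the step end?

The barrier comes first. The level is ωB97M-V/def2-TZVP//B3LYP-D3(BJ)/def2-SVP in the gas phase and the energies are given in electronic energy, unless something else is named; a barrier is counted from the reactant at its lowest located minimum. For the pair at hand, from the (methoxycarbonyl)methyl member to the fluoro member the barrier in electronic energy above the reactant at its lowest located minimum at ωB97M-V/def2-TZVP//B3LYP-D3(BJ)/def2-SVP in the gas phase goes down by 1.4 kcal/mol, from 29.9 kcal/mol to 28.5 kcal/mol.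

Now the two transition states, starting with the bond that is already there in each reactant, C5-S2, and then the new bond, C8-O3. The bond orders are of Wiberg's kind, in the IAO basis, at B3LYP-D3(BJ)/def2-SVP. Which of the two has moved on further in each member? At the transition state of the (methoxycarbonyl)methyl member, C8-O3 is less advanced than C5-S2. In the other member, C5-S2 is further along than C8-O3 at the transition state of the fluoro member.

How far does each bond get, and how evenly do the two change? Set side by side, the two members are about the same in the mean share of their change in bond order that the two forming and breaking bonds have made, the share of its change in bond order that C8-O3 has made, the share of its change in bond order that C5-S2 has made and the synchronicity, all at the transition state. As for the place of the saddle point on the path, the transition state is central in both members.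

At the end of the step, the reaction energy in electronic energy between the separate, relaxed molecules of the two sides at ωB97M-V/def2-TZVP//B3LYP-D3(BJ)/def2-SVP in the gas phase for the (methoxycarbonyl)methyl member, 2.1 kcal/mol, and that for the fluoro member, 1.5 kcal/mol, are about the same.

In a second look at the barriers, the barrier in electronic energy above the reactant at its lowest located minimum at B3LYP-D3(BJ)/def2-SVP in the gas phase for the fluoro member, 14.4 kcal/mol, is lower than that for the (methoxycarbonyl)methyl member, 15.8 kcal/mol.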